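`CC(=O)c1ccc([C@:3]2(C(F)(F)F)[CH2:9][C:2](=O)[O:8]2)cc1`

Look at the bonds C9-C2 and C3-O8 in this step: `CC(=O)c1ccc([C@:3]2(C(F)(F)F)[CH2:9][C:2](=O)[O:8]2)cc1>>CC(=O)c1ccc([C:3](C(F)(F)F)=[CH2:9])cc1.O=[C:2]=[O:8]`. As drawn, from left to right, this step is a loss of carbon dioxide from a beta-lactone ([2+2] cycloreversion to an alkene). What has to be made, and what has to be broken? C9-C2 breaks and C3-O8 breaks, and you will find no pair of atoms bonded on the right that stands unbonded on the left. Where else do the drawn bonds change, then? C9-C3, a single bond on the left, rises to a double bond in the alkene. O8-C2, also a single bond on the left, rises to a double bond in the carbon dioxide.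

Now, what is each molecule? The reactant `CC(=O)c1ccc([C@:3]2(C(F)(F)F)[CH2:9][C:2](=O)[O:8]2)cc1` holds a four-membered ring with one oxygen in it. C2 is its carbonyl carbon, bonded to the ring oxygen O8, to C9 and to a carbonyl oxygen outside the ring. C9 is a methylene carbon, and it links C2 to C3. And what sits at C3? Besides O8 and C9, you see a trifluoromethyl group and a benzene ring with an acetyl group in the para position, and the drawing marks C3 as a stereocentre.

On the right, `[CH2:9]=[C:3](c1ccc(C(C)=O)cc1)C(F)(F)F` is an alkene with C9 as its methylene end, and C3 carries the trifluoromethyl group and the acetyl-bearing ring. Its C3 has three neighbours and is drawn with no stereo mark. The second product, `O=[C:2]=[O:8]`, is carbon dioxide, with C2 at its centre between O8 and the carbonyl oxygen.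

The comparison is of electronic energies in the gas phase; both levels are run on one set of geometries, from B3LYP-D3(BJ)/def2-SVP; reaction energies are differences between the separate, relaxed molecules of the two sides. This step's reaction energy reads -10.4 kcal/mol at B3LYP-D3(BJ)/def2-SVP and -9.2 kcal/mol at ωB97M-V/def2-TZVP: the reaction energy shifts by +1.2 kcal/mol. For this class (172 counted steps), shifts run from +0.3 kcal/mol to +1.7 kcal/mol in eight cases of ten, with a median of +1.2 kcal/mol; among those counted, this step lies inside that span. As to a further step of the class, the class's rule gives that step's reaction energy at ωB97M-V/def2-TZVP as the one at B3LYP-D3(BJ)/def2-SVP plus 1.2 kcal/mol; 0.9 kcal/mol is the margin (how far that span reaches from its median); that margin is on the change of level alone. Worked on this step, -10.4 kcal/mol plus 1.2 kcal/mol makes -9.2 kcal/mol: the value at ωB97M-V/def2-TZVP, to the tenth.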